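`Cc1ccc([C:8]2=[CH:2][CH:3]=[CH:9][C@@:4]2(C)[CH:6]=O)cc1>>Cc1ccc([C@:8]2([CH:6]=O)[CH:2]=[CH:3][CH:9]=[C:4]2C)cc1`

`C[C@@:4]1([CH:6]=O)[CH:9]=[CH:3][CH:2]=[C:8]1C1CCCC1>>C[C:4]1=[CH:9][CH:3]=[CH:2][C@:8]1(C1CCCC1)[CH:6]=O`

Taken from left to right as drawn, the one reaction is a [1,5]-sigmatropic shift of an acyl group around a cyclopentadiene ring and so is the other.

One group separates the two reactants: on C8, the 4-methylphenyl member carries a 4-methylphenyl group and the cyclopentyl member a cyclopentyl group. The 4-methylphenyl group is a benzene ring bonded to C8 through one ring carbon, with its methyl group on the ring carbon opposite. The cyclopentyl group is a saturated ring of five carbons, bonded to C8 through one of them. The left-hand side of each reaction is a five-membered carbon ring, running C8, C2, C3, C9, C4 and closing back to C8. On that side, C4 bears a methyl group and the formyl group, whose carbon is C6, and C8 bears only the varied group. The right-hand side has the same five-membered ring, with the formyl group on C8 beside the varied group. The same changes apply to both members. The new bond C6-C8 forms and C6-C4 breaks. C4-C9 and C2-C3 each rise to a double bond, while C8-C2 and C3-C9 each drop to a single bond. The varied group therefore sits directly on an atom whose bonds change, on both sides of each reaction: C8, which on the left-hand side is doubly bonded to C2 and on the right-hand side carries C6. C4, the atom that loses C6, is the ring neighbour of C8.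

The structures of reactants and products were optimised once, at B3LYP-D3(BJ)/def2-SVP, and both levels use them; the four reaction energies are electronic energies, computed for the gas phase; two reaction energies within 1.0 kcal/mol of each other are too close to call; otherwise the more negative one is named as the lower; right-hand side less left-hand side, taken between the reactant and the product, each at its lowest located minimum: that is either member's reaction energy.

Taken at M06-2X/def2-TZVP, the reaction energy is 5.1 kcal/mol in the 4-methylphenyl member's case and -0.8 kcal/mol in the cyclopentyl member's, so that the cyclopentyl member lies 5.9 kcal/mol lower.

The reaction energies at ωB97M-V/def2-TZVP are 4.2 kcal/mol (the 4-methylphenyl member) and -1.0 kcal/mol (the cyclopentyl member); the two differ by 5.2 kcal/mol, with the cyclopentyl member the lower.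

Subtracting the 4-methylphenyl member's reaction energy from the cyclopentyl member's gives the energy of a formal exchange: the cyclopentyl member's reaction forwards, the 4-methylphenyl member's backwards.

Putting ωB97M-V/def2-TZVP in place of M06-2X/def2-TZVP shifts the 4-methylphenyl member's reaction energy by -0.9 kcal/mol and the cyclopentyl member's by -0.2 kcal/mol; with its sign, the difference is -5.9 kcal/mol before and -5.2 kcal/mol after the change, 0.7 kcal/mol apart.

Within the class (155 counted pairs from 129 reactions), 0.1 kcal/mol is the median size of a difference's change, 0.2 kcal/mol that of a reaction energy's shift; in eight pairs out of ten the change is 0.3 kcal/mol or less; ranking is possible at M06-2X/def2-TZVP for 61 pairs: at ωB97M-V/def2-TZVP the ranking comes out the same in 58, opposite in none, too close to call in 3; this pair is part of that count.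

On a further pair from this class, no correction is applied: the difference at M06-2X/def2-TZVP is taken over at ωB97M-V/def2-TZVP, and eight times out of ten that misses by 0.3 kcal/mol or less; the lower member stays the lower in 58 of 61 pairs that can be ranked; the 0.1 kcal/mol of a difference compares with 0.2 kcal/mol for a reaction energy on its own: at least double; what is measured is the change of level, not the error of either level.

Carried over unchanged, this pair's difference would be off by 0.7 kcal/mol, outside the 0.3 kcal/mol allowed; the cyclopentyl member stays the lower member, at M06-2X/def2-TZVP and at ωB97M-V/def2-TZVP.

How often such an estimate holds was counted on some computed cases of the class; for further cases it may hold less often.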